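The forecaster thought first of a cycloaddition between a diene with one methyl branch and an alkene that carries an amide. We can follow that on the board with `C[C:1]([CH:7]=[CH2:3])=[CH2:4].CNC(=O)[CH:6]=[CH2:5]>>CNC(=O)[C@H:6]1[CH2:3][CH:7]=[C:1](C)[CH2:4][CH2:5]1` in front of us. To fix the names, partner A is `[CH2:3]=[CH:7][C:1](=[CH2:4])C`, which bears C1, C3, C4 and C7, and partner B is `[CH2:5]=[CH:6]C(=O)NC`, which bears C5 and C6. The methyl group sits on C1, and the amide carbonyl hangs on C6, which leaves C5 as the free methylene end of partner B. Two new bonds are drawn: C3-C6 forms and C4-C5 forms. Inside what was the diene, C3-C7 drops to a single bond, C1-C4 drops to a single bond, and C7-C1 rises to a double bond. The alkene bond C6-C5 drops to a single bond as well.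

Now the reasoning toward the guesses. The forecaster reasoned that C5 would be the electrophilic terminus of the alkene, and it reasoned that the pairing of C4 with C5 would be the polarized one. From that it expected unequal forming bonds at the saddle, with C4-C5 the shorter and C3-C6 the longer. On the energy, the forecaster judged a secondary amide to be a weaker acceptor than an aldehyde or an ester. It expected a moderate barrier from that, and it thought that the dispersion term of the method would take something off. The forecaster assumed an exothermic reaction, so it expected that the saddle would come early, with both new bonds still long.

Let us go through what the calculation has, geometry before energy. At the saddle point the reacting atoms form a ring of six, in the endo arrangement, with the amide carbonyl s-cis to the reacting double bond beside it, and the path runs in one stage. We ask for the amide-side contact, and the optimised structure has C3-C6 measuring 2.43 Å at the transition state. On that distance, the forecast of 2.40 Å for C3-C6 is 0.03 Å shorter than the calculated value and counts as a hit. Then the methylene-side contact, where we find C4-C5 measuring 2.11 Å. The forecast of 2.14 Å for C4-C5 is 0.03 Å longer than the calculated value and counts as a hit. For scale we write beside them C3-C6 measuring 1.56 Å at the product end of the path and C4-C5 measuring 1.54 Å.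

How far along is the bonding itself? A word on terms before we write anything down: by bond order is meant the Wiberg bond order in the IAO basis, by charge the IAO charge, at B3LYP-D3(BJ)/def2-SVP. For the two new bonds, the bond order of C4-C5 at the transition state, 0.44, is larger than that of C3-C6, 0.27. Expressed as progress, on average the two forming bonds stand at 35% of their change in bond order at the transition state. The old pi bonds of partner A show a bond order of 1.58 for C3-C7 and a bond order of 1.45 for C1-C4, and between them stands a bond order of 1.32 for C7-C1. As to where the saddle lies along the path, the blind forecast that the transition state would be early holds: the transition state is early.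

What passes between the two molecules at that point? In the calculation partner A has given up 0.10 e of charge at the transition state. On the frontier orbitals, the gap from the HOMO of partner A to the LUMO of partner B at B3LYP-D3(BJ)/def2-SVP, 5.4 eV, is smaller than the gap from the HOMO of partner B to the LUMO of partner A at B3LYP-D3(BJ)/def2-SVP, 6.2 eV.

Now we need energies, and the convention goes on the board once: unless something else is named, an energy here is an electronic energy at PBE0-D3(BJ)/def2-TZVP on geometries from B3LYP-D3(BJ)/def2-SVP in the gas phase, and a barrier is counted from the separated molecules. We look at the two ends of the reaction, and the computed result is a reaction energy of -51.0 kcal/mol in electronic energy between the separate, relaxed molecules of the two sides at PBE0-D3(BJ)/def2-TZVP//B3LYP-D3(BJ)/def2-SVP in the gas phase. Splitting the climb at the level of the geometry, the electronic distortion energy of partner A at B3LYP-D3(BJ)/def2-SVP in the gas phase, 19.4 kcal/mol, is larger than that of partner B, 9.5 kcal/mol. Against that cost stands an electronic interaction energy of -18.4 kcal/mol between the two distorted partners at the transition state at B3LYP-D3(BJ)/def2-SVP in the gas phase. What remains is the height of the saddle, for which we get a barrier in electronic energy above the separated molecules at PBE0-D3(BJ)/def2-TZVP//B3LYP-D3(BJ)/def2-SVP in the gas phase that comes to 12.1 kcal/mol. Set against this height, the blind forecast of 16.5 kcal/mol for the barrier in electronic energy above the separated molecules at PBE0-D3(BJ)/def2-TZVP//B3LYP-D3(BJ)/def2-SVP in the gas phase lies 4.4 kcal/mol over the calculated value.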